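On the left of `COC[S@:2](C)=O.C1CC1[C:7](=[O:4])[O:6][OH:3]>>COC[S@:2](C)(=O)=[O:3].C1CC1[C:7]([OH:4])=[O:6]`, the sulfur atom S2 carries a methyl group, a methoxymethyl group and one oxygen. In the other molecule a cyclopropyl group sits on the carbonyl carbon C7. That carbon holds the doubly bonded O4 and the singly bonded O6, O6 is joined to O3, and O3 bears H3. On the right, S2 holds O3 as a new oxygen, and the former H3 stands on O4. Reading the two sides against each other, two bonds must form, S2-O3 and H3-O4, and two must break, O3-O6 and O3-H3. C7-O4 drops to a single bond, and O6-C7 rises to a double bond.

As drawn, from left to right, this step is an oxidation of a sulfoxide to a sulfone by a peracid.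

The barrier is computed for the neutral sulfoxide and the neutral peracid in the gas phase, so it gives no rate, and this step alone does not show how a sulfoxide compares with its sulfide.

What barrier lies between these two sides? What becomes of that number when the structures stay as they are and only the method for their energy changes? And what becomes of it when a continuum solvent enters?

Unless something else is named, an energy here is an electronic energy at ωB97M-V/def2-TZVP on geometries from B3LYP-D3(BJ)/def2-SVP in the gas phase and a barrier is counted from the separated molecules. The calculation separates the two sides by a 17.2 kcal/mol barrier at ωB97M-V/def2-TZVP//B3LYP-D3(BJ)/def2-SVP in the gas phase, in electronic energy, above the separated molecules.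

The same saddle point and the same minima can then be taken through other methods. Keeping the structures of the saddle point and of the minima on both sides as B3LYP-D3(BJ)/def2-SVP gave them, the barrier in electronic energy above the separated molecules in the gas phase is 3.7 kcal/mol at B3LYP-D3(BJ)/def2-SVP, 8.5 kcal/mol at B3LYP/6-31G(d), 3.3 kcal/mol at B3LYP-D3(BJ)/6-31G(d), 7.6 kcal/mol at PBE0-D3(BJ)/def2-SVP and 17.2 kcal/mol at ωB97M-V/def2-TZVP. Taking the level of the geometries as the reference, from B3LYP-D3(BJ)/def2-SVP to B3LYP/6-31G(d)//B3LYP-D3(BJ)/def2-SVP the barrier, counted from the separated molecules, rises by 4.8 kcal/mol; both barriers are in electronic energy in the gas phase. Next, from B3LYP-D3(BJ)/def2-SVP to B3LYP-D3(BJ)/6-31G(d)//B3LYP-D3(BJ)/def2-SVP the barrier, counted from the separated molecules, moves by 0.4 kcal/mol: the two values count as about the same; both barriers are in electronic energy in the gas phase. The third comparison is of the same kind: from B3LYP-D3(BJ)/def2-SVP to PBE0-D3(BJ)/def2-SVP//B3LYP-D3(BJ)/def2-SVP the barrier, counted from the separated molecules, rises by 3.9 kcal/mol; both barriers are in electronic energy in the gas phase.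

Four continuum treatments remain, each applied at the level of the geometries. The acetonitrile pair comes first, and with its conductor-like form, the barrier, counted from the separated molecules, rises by 1.8 kcal/mol on the way from the gas phase into a conductor-like polarizable continuum model of acetonitrile, at B3LYP-D3(BJ)/def2-SVP, in electronic energy. With its density-based form, the barrier, counted from the separated molecules, rises by 2.3 kcal/mol on the way from the gas phase into the SMD (solvation model based on density) continuum model of acetonitrile, at B3LYP-D3(BJ)/def2-SVP, in electronic energy. The toluene pair comes next, again with the conductor-like form at its head: the barrier, counted from the separated molecules, moves by 1.0 kcal/mol on the way from the gas phase into a conductor-like polarizable continuum model of toluene, at B3LYP-D3(BJ)/def2-SVP, in electronic energy: the two values count as about the same. With the density-based form, the barrier, counted from the separated molecules, rises by 1.7 kcal/mol on the way from the gas phase into the SMD (solvation model based on density) continuum model of toluene, at B3LYP-D3(BJ)/def2-SVP, in electronic energy.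

The step has a reaction energy of -60.6 kcal/mol at B3LYP-D3(BJ)/def2-SVP in the gas phase, in electronic energy, between the minima at the two ends of the path. The path closes with a reaction energy of -76.5 kcal/mol at ωB97M-V/def2-TZVP//B3LYP-D3(BJ)/def2-SVP in the gas phase, in electronic energy, between the minima at the two ends of the path.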